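What could the forecaster see, and what was hidden? It had the drawn structures, the list of bonds that change, the method and the medium. It had no number of the calculation.

What do the structures show? The reactant is `N[C:7]1([O:9][C:2](N)=O)C[C:4]1(O)O`, a three-membered carbon ring. C7 carries an amino group and O9, and O9 is bonded to C2, which also bears an amino group and a doubly bonded oxygen. C4 is the neighbouring ring carbon with two hydroxyl groups. The product is `N[C:7](C[C:4](O)(O)[C:2](N)=O)=[O:9]`, an open chain.

Which bonds must change? The ring bond C4-C7 breaks. C2-O9 breaks. C4-C2 forms. C7-O9 rises to a double bond. The reacting atoms C4, C7, O9 and C2 make up a ring of four atoms at the saddle point.

How did the forecaster reason toward a barrier? The forecaster reasoned that opening the small ring and turning C7 into an amide carbon would push the step toward the product. It thought that the amino group on C7 and O9 would spread the positive character arising on C7, so that C4 could attack C2. The forecaster judged that a four-centre shift with three bonds reorganising would be geometrically demanding, and it expected a barrier to suit.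

What did it expect of the geometry? The forecaster pictured both breaking bonds stretched but not severed. It expected C2-O9 to be somewhat less elongated than C4-C7, and it reasoned that the ring bond would have to open for C4 to reach C2. From that balance the forecaster concluded that the transition state would be central.

What does the saddle point look like? The calculation gives lengths of 1.99 Å for C4-C7 and 1.47 Å for C2-O9 and 2.25 Å for C4-C2 at the transition state.

How far has each bond changed there? For what comes next, the bond orders are of Wiberg's kind, in the IAO basis and the charges are IAO charges, at B3LYP-D3(BJ)/def2-SVP on the data set's geometries. The calculation gives a bond order of 0.32 for C4-C7 at the transition state, a bond order of 0.79 for C2-O9 and a bond order of 0.27 for C4-C2. On the shares of change: C4-C7 has made 64% of its change in bond order, and C2-O9 has made 24% of its change in bond order. For the new bond, C4-C2 has made 31% of its change in bond order. On the two breaking bonds: at the transition state, C4-C7 is further along than C2-O9. Over all three, the three forming and breaking bonds have made 40% of their change in bond order on average at the transition state.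

How high is the barrier? A word on convention comes before the energies: energies are given in electronic energy at B3LYP-D3/TZVP in the gas phase, unless something else is named, and a barrier is counted from the reactant as the data set optimised it on its own. The saddle point and the energies, at B3LYP-D3/TZVP, come from the RGD1 data set, which assigned the saddle point to this reaction with a trained classifier and reports no path followed from it at a DFT level; ours, on the data set's geometries, are the bond orders and charges, at B3LYP-D3(BJ)/def2-SVP. The data set lists this step in the opposite direction: the side told here as the reactant is the one that it lists as the product, and the barrier told here is counted from the data set's own energies of the saddle point and of that side. The calculation gives a barrier in electronic energy at B3LYP-D3/TZVP in the gas phase (above the reactant as the data set optimised it on its own) that comes to 48.9 kcal/mol. For the two sides it gives a reaction energy of -38.7 kcal/mol in electronic energy at B3LYP-D3/TZVP in the gas phase (between the molecules of the two sides, each as the data set optimised it on its own). The way back has an 87.6 kcal/mol reverse barrier in electronic energy at B3LYP-D3/TZVP in the gas phase (above the product as the data set optimised it on its own).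

What became of each item? On the barrier: the blind forecast of 38.0 kcal/mol for the barrier in electronic energy at B3LYP-D3/TZVP in the gas phase (above the reactant as the data set optimised it on its own) lies 10.9 kcal/mol under the calculated value. On the ring bond: the blind forecast of 2.05 Å for C4-C7 at the transition state is 0.06 Å longer than the calculated value and counts as a hit. On the carbon-oxygen bond: the forecast of 1.85 Å for C2-O9 is 0.38 Å longer than the calculated value. On the place of the saddle point: the blind forecast that the transition state would be central does not hold: the transition state is early.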